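`O=C(c1nc2ccc[cH:5][c:3]2[c:8](-[c:7]2[cH:1]ccc[c:4]2[Cl:6])[n:2]1)N1CCCC1`
`CC1(C)CC(=O)c2c(C3CC3)[n:17][n:11](-[c:14]3[c:15]([Cl:18])cc(Cl)c[cH:16]3)[c:13]2[CH2:10]1`

A quinazoline and a chlorobenzene ring, joined by the single bond C7-C8, make up `O=C(c1nc2ccc[cH:5][c:3]2[c:8](-[c:7]2[cH:1]ccc[c:4]2[Cl:6])[n:2]1)N1CCCC1`, compound P, with a pyrrolidine amide on the carbon between the quinazoline nitrogens. A pyrazole fused to a cyclohexanone, joined through N11-C14 to a dichlorobenzene ring, makes up `CC1(C)CC(=O)c2c(C3CC3)[n:17][n:11](-[c:14]3[c:15]([Cl:18])cc(Cl)c[cH:16]3)[c:13]2[CH2:10]1`, compound Q, with a cyclopropyl group on the pyrazole and a pair of methyl groups on the cyclohexanone. The origin of both geometries and energies is OrbMol v2, which is a neural network potential. Both molecules share one plan at the moving bond: a fused ring system on one side, a benzene ring with chlorine on the other. The step, each time, is a rotation around the bond linking two aromatic rings, through the flat form. What differs at the axis is the atom on the fused side: carbon in a pyrimidine ring for compound P, nitrogen in a pyrazole ring for compound Q. The fused partner differs too, a benzene ring in compound P and a cyclohexanone in compound Q.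

Take compound P first. Next to the axis of compound P, C1 bears a hydrogen, C4 bears a chlorine, N2 is bare and C3 belongs to a fused ring. Going through the plane brings C4 of compound P past N2 and C1 past C3. The angle between the two ring planes of compound P moves from about 65° through 11° at the transition state to about 65°. Where C4 of compound P passes N2, the nearest approach is Cl6···N2 at 2.78 Å. H5 sits on the ring carbon bonded to C3, in the benzene half of the quinazoline. Where C1 of compound P passes C3, H1···H5 closes to 1.66 Å at the saddle. C7-C8 of compound P moves from 1.49 Å through 1.50 Å in the transition structure to 1.49 Å.

Now compound Q, read the same way. Next to the axis of compound Q, N17 is bare, C13 belongs to a fused ring, C16 bears a hydrogen and C15 bears a chlorine. Its second chlorine lies opposite C14 in the benzene ring. At the saddle point C13 of compound Q faces C16 and N17 faces C15. Before the turn the twist about N11-C14 of compound Q is about 70°, at the transition state 7°, after the turn about 65°. H10 belongs to the cyclohexanone carbon bonded to C13. Where C13 of compound Q passes C16, H10···H16 closes to 1.82 Å in the transition state. Where N17 of compound Q passes C15, N17···Cl18 closes to 2.82 Å at the saddle. N11-C14 of compound Q is 1.42 Å at all three points.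

Now the energies. The measure is gas-phase electronic energy, from the starting minimum. The figures come to a barrier of 17.4 kcal/mol for compound P and a 12.1 kcal/mol barrier for compound Q. Each barrier comes from one starting conformer only. The end of compound P lies at 0.9 kcal/mol against the start, which counts as level. The end minus the start of compound Q is 0.1 kcal/mol, too little to call one the lower. Each molecule has one located transition state here, and more may exist. Keep both caveats beside the figures when you sketch analogues. The potential imitates ωB97M-V in def2-TZVPD. Set side by side, the figures give one line. Compound P has the higher barrier, 5.3 kcal/mol above that of compound Q. Look past the axis as well: the amide and pyrrolidine on one side, the ketone, cyclopropyl and methyl groups on the other. These molecules differ in more than the groups beside the axis.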